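At the reactant end of the path, before any bond has started to change, there are two separate molecules, and every atom still carries the bonds it is drawn with. Written out with labels on the reacting atoms, the step is `O=c1o[cH:5][c:1](C(F)(F)F)[cH:9][cH:4]1.c1coc([C:7]#[CH:2])n1>>O=C1O[C@H:5]2[C:1](C(F)(F)F)=[CH:9][C@@H:4]1[C:7](c1ncco1)=[CH:2]2`. As drawn, from left to right, this step is a Diels-Alder reaction of a 2-pyrone with an alkyne.

The pyrone is `O=c1o[cH:5][c:1](C(F)(F)F)[cH:9][cH:4]1`. It is a six-membered ring made of one ring oxygen, one carbonyl carbon joined to that oxygen, and four further carbons, which run C5, C1, C9, C4 around the ring. C5 is bonded to the ring oxygen and carries one hydrogen. C4 is bonded to the carbonyl carbon and also carries one hydrogen. C9, between C1 and C4, has a hydrogen as well. C1 is the substituted position of the four: it bears the trifluoromethyl group, and it stands directly beside C5.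

The alkyne is `c1coc([C:7]#[CH:2])n1`. Its two carbons are C7 and C2, joined by the triple bond. C2 is the terminal carbon and carries one hydrogen. C7 bears an oxazole, a five-membered ring, attached through the ring carbon that lies between the ring oxygen and the ring nitrogen.

Two bonds form in this step, C4-C7 and C5-C2. The two end carbons of the four-carbon stretch of the pyrone each pick up one alkyne carbon: C4, beside the carbonyl carbon, meets the oxazole-bearing C7, and C5, beside the ring oxygen, meets the terminal C2. The bonds of the old ring shift as well. C1-C5 and C4-C9 drop to single bonds, and C9-C1 rises to a double bond. The triple bond C7-C2 drops to a double bond.

The product is `O=C1O[C@H:5]2[C:1](C(F)(F)F)=[CH:9][C@@H:4]1[C:7](c1ncco1)=[CH:2]2`, a bicyclic lactone. C4, C9, C1, C5, C2 and C7 now make a six-membered carbon ring with two double bonds, and the ring oxygen and the carbonyl carbon stay on as a bridge between C5 and C4. The trifluoromethyl group sits on the double bond C9-C1 at C1, and the oxazole sits on the double bond C7-C2 at C7.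

A bond's progress is the share made of its change in Wiberg bond order from end to end of the path; the energies, electronic, in the gas phase, at B3LYP-D3(BJ)/def2-SVP, count from the complex of the two partners. The step has a barrier of 24.3 kcal/mol and a reaction energy of -35.8 kcal/mol. At the saddle point C4-C7 measures 2.34 Å (bond order 0.27) and C5-C2 measures 2.16 Å (bond order 0.36). On the mean the two forming bonds have come 32% of their way at the saddle point; the 157 steps of its class computed alike show a median of 33%, eight of ten between 31% and 35%: this step lies at the lower edge of that span, within a point of its end. Up to a reaction energy of -31.9 kcal/mol, their median, these steps make up the more downhill half, with saddle points at a median of 32%; the other half at 34%: in this class the bonds have come less far at the saddle points of the more downhill steps; this step is of the more downhill half. Three classes, computed alike and ordered by their median reaction energies, each with that median and, behind it, the median of how far the bonds have come at its saddle points: 112 steps of the kind an addition of a singlet carbene to an alkyne (a cyclopropene forms): -65.7 kcal/mol, 25%; this step's own class, 157 steps: -31.9 kcal/mol, 33%; 182 steps of the kind a loss of carbon monoxide from a pyrrole-2,3-dione to an imidoylketene: +37.8 kcal/mol, 74%. Eight of ten or more of the steps of this step's class keep within 2 points of its median; allow for as much on a next step of the class; less far the more downhill that next step is. At the more reliable ωB97M-V/def2-TZVP the median reaction energy for the loss of carbon monoxide from a pyrrole-2,3-dione to an imidoylketene would be about +29 kcal/mol in place of +37.8 kcal/mol.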